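`CS[c:2]1o[cH:6][cH:7][cH:3]1.COC(=O)C[CH:8]=[O:9]`

Let us start with what is on the board. In the furan, C2 carries the methylthio group beside the ring oxygen, and C6 carries a hydrogen. In the other partner, C8 is an aldehyde carbon bonded to O9, and a methylene links C8 to the ester group. We draw the step: `CS[c:2]1o[cH:6][cH:7][cH:3]1.COC(=O)C[CH:8]=[O:9]>>COC(=O)C[C@@H:8]1[C@@H:6]2O[C@@:2](SC)([CH:3]=[CH:7]2)[O:9]1`. The step drawn here, read from left to right, is a hetero-Diels-Alder reaction of a diene with a heterodienophile. C6-C8 forms and C2-O9 forms, C8-O9 drops to a single bond, and C7-C3 rises to a double bond.

What should we look for from these structures? The forecaster reasoned that the furan would lose its aromatic stabilisation and that a strong carbon-oxygen double bond would give way to a single bond. The sulfur- and oxygen-bearing centre at C2 should pay some of that back. The forecaster concluded that the step would still release energy. It thought that the ester group would activate the carbonyl only mildly by induction. The forecaster expected a concerted, asynchronous passage with no catalyst to help.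

For the numbers on this board, unless the sentence names something else, read every energy as electronic energy at ωB97M-V/def2-TZVP on geometries from B3LYP-D3(BJ)/def2-SVP in the gas phase and every barrier as measured from the separated molecules. The transition state on this exo path, where the reacting atoms form a ring of six atoms, stands at a barrier of 19.8 kcal/mol above the separated molecules, in electronic energy at ωB97M-V/def2-TZVP//B3LYP-D3(BJ)/def2-SVP in the gas phase. The blind forecast of 27.0 kcal/mol for the barrier in electronic energy above the separated molecules at ωB97M-V/def2-TZVP//B3LYP-D3(BJ)/def2-SVP in the gas phase was 7.2 kcal/mol too high.

Now we walk through the kinds of energy for that same saddle point. Zero-point energy is the vibrational energy that a molecule keeps even at absolute zero. Once we include it, the count comes to a barrier of 21.9 kcal/mol above the separated molecules, in electronic energy with zero-point energy at ωB97M-V/def2-TZVP//B3LYP-D3(BJ)/def2-SVP in the gas phase. Enthalpy comes next, with a barrier of 20.9 kcal/mol above the separated molecules, in enthalpy at ωB97M-V/def2-TZVP//B3LYP-D3(BJ)/def2-SVP in the gas phase. For free energy we write down a barrier of 36.7 kcal/mol above the separated molecules, in free energy (harmonic, 1 atm) at ωB97M-V/def2-TZVP//B3LYP-D3(BJ)/def2-SVP in the gas phase. The Grimme treatment of the low modes gives a barrier of 36.8 kcal/mol above the separated molecules, in free energy (low modes after Grimme, 1 atm) at ωB97M-V/def2-TZVP//B3LYP-D3(BJ)/def2-SVP in the gas phase. The other standard state brings a barrier of 34.8 kcal/mol above the separated molecules, in free energy (harmonic, 1 M) at ωB97M-V/def2-TZVP//B3LYP-D3(BJ)/def2-SVP in the gas phase, and with the Grimme low modes a barrier of 34.9 kcal/mol above the separated molecules, in free energy (low modes after Grimme, 1 M) at ωB97M-V/def2-TZVP//B3LYP-D3(BJ)/def2-SVP in the gas phase.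

So far every count starts from the separated molecules. The two partners also form a complex at the reactant end of the path, and that gives us a second zero. Counted from that complex, we have a barrier of 24.6 kcal/mol above the complex of the two partners, in electronic energy at ωB97M-V/def2-TZVP//B3LYP-D3(BJ)/def2-SVP in the gas phase. For free energy the same zero gives a barrier of 29.4 kcal/mol above the complex of the two partners, in free energy (harmonic, 1 atm) at ωB97M-V/def2-TZVP//B3LYP-D3(BJ)/def2-SVP in the gas phase. With the Grimme low modes we write a barrier of 27.9 kcal/mol above the complex of the two partners, in free energy (low modes after Grimme, 1 atm) at ωB97M-V/def2-TZVP//B3LYP-D3(BJ)/def2-SVP in the gas phase. The distance between the two zeros has a figure of its own. Counted from the complex of the two partners the barrier in electronic energy at B3LYP-D3(BJ)/def2-SVP in the gas phase is 7.7 kcal/mol higher than counted from the separated molecules. The depth of the complex is no sharp number here: in a double-zeta basis close partners borrow each other's basis functions, and that lowers both the complex and the transition state by a few kcal/mol against the separated molecules.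

Where does the step lead? The two sides have a -2.0 kcal/mol reaction energy between the separate, relaxed molecules of the two sides, in electronic energy at ωB97M-V/def2-TZVP//B3LYP-D3(BJ)/def2-SVP in the gas phase. The blind forecast of -9.0 kcal/mol for the reaction energy in electronic energy between the separate, relaxed molecules of the two sides at ωB97M-V/def2-TZVP//B3LYP-D3(BJ)/def2-SVP in the gas phase was 7.0 kcal/mol too low. The path has a 3.3 kcal/mol reaction energy between the minima at the two ends of the path, in electronic energy at ωB97M-V/def2-TZVP//B3LYP-D3(BJ)/def2-SVP in the gas phase. Its ends also have a 10.0 kcal/mol reaction energy between the minima at the two ends of the path, in electronic energy at B3LYP-D3(BJ)/def2-SVP in the gas phase.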